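How high is the barrier for this nickel step? Start with the drawing, a nickel alkyl chloride going to a nickel hydride that holds an alkene: `[Ni:3]([Cl:4])([CH2:2][CH2:1]c1ccc([C@H](C)S(=O)(=O)c2[n+]([O-])cccc2)c(Cl)c1C)<-[C:5]1N(C)C(C)=C(N1C)C>>[NiH:3]<-1(<-[C:5]2N(C(C)=C(N2C)C)C)([Cl:4])<-[CH2:2]=[CH:1]1c1c(C)c(Cl)c([C@@H](S(c2cccc[n+]2[O-])(=O)=O)C)cc1`

What happens here is the loss of a beta hydrogen from a nickel alkyl to the metal. At the start Ni3 carries a tetramethyl imidazolylidene carbene and chloride. The alkyl chain runs from Ni3 through C2 to C1, and C1 carries a benzene ring. That ring bears a methyl group, a chlorine and a side chain, in which a carbon with its own methyl group links to a sulfonyl group and then to a pyridine oxide ring. The energies and geometries were taken from OrbMol v2, which is a neural network potential. At the start H1 and C1 are held by Ni3 in an agostic contact that is not drawn. As drawn, Ni3-H1 forms, and C1-H1 breaks; C1 joins Ni3 as part of the bound alkene. At the start C2 stands across Ni3 from C5, at the end the former H1 from Cl4; forms with the ligands rearranged were left out.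

The forecaster saw the structures, the type of step, the method and a remark on the start, but no number. The forecaster read the start as a T-shaped nickel alkyl whose open site was already filled by the agostic C1-H1 bond, which meant much of the geometric cost of elimination had been paid and H1 only had to slide from C1 onto the metal. The strongly donating carbene opposite C2 seemed to loosen the Ni3-C2 bond and to ease its turn into a side-on alkene contact, while chloride, a weak partner across from the agostic site, left room for a hydride to form on a small, electron-rich first-row metal. It reasoned that the aryl group on C1 could carry the developing partial positive charge and extend the emerging alkene, pulling the barrier down further. Against that stood the strength of the agostic contact, which had to be given up, and some crowding at the benzylic carbon, while the remote sulfonyl and pyridine oxide groups seemed to matter little beyond withdrawing a little electron density from the ring. The forecaster settled on a small barrier and a saddle point already product-like in its metal-hydrogen contact, given how near agostic hydrogens sit to nickel. It placed the hydrogen a touch farther from Ni3 than in a normal terminal nickel hydride, with C1-H1 substantially stretched.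

Now for what came out. OrbMol v2 was fitted to ωB97M-V/def2-TZVPD; a small network trained at this level on like steps corrected its electronic energies. The complex was taken as a singlet throughout. The measure is gas-phase electronic energy, from the starting minimum. The step takes a climb of 3.3 kcal/mol to the saddle point. A single starting conformer underlies the barrier. That answers the opening question. The end lies at 0.0 kcal/mol against the start, which counts as level. Zero-point energy is not part of the electronic energies, while a hydrogen moves in this step. On the barrier the forecaster said 6.0 kcal/mol, which is 2.7 kcal/mol too high.

Next, the atoms along the path. C1-H1 is 1.23 Å at the outset, and Ni3-C1 is 2.10 Å at the outset. At the outset Ni3-H1 is 1.59 Å, at the top 1.45 Å, at the finish 1.45 Å. The saddle-point length of C1-H1 is left out, as the method fixes it less well. The alkene carbons and the other ligands are worth a look as well. Ni3-C2 runs from 1.89 Å at the outset to 2.00 Å at the top, and C2-C1 moves from 1.47 Å through 1.40 Å at the top to 1.36 Å. At the outset Ni3-C5 is 1.95 Å, at the top 1.91 Å, at the finish 1.87 Å, and Ni3-Cl4 reads 2.22 Å at the top, against 2.17 Å at the outset and 2.26 Å at the finish. The guess for Ni3-H1 in the transition state, 1.47 Å, came out 0.02 Å too long. Just this step of the cycle was computed.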